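`FC(F)(F)[C@@H:9]([CH:8]=[CH2:6])[O:4][C:7](C(F)(F)F)=[NH:5]`

Start with the carbon that holds the oxygen: C9 carries a trifluoromethyl group, one hydrogen, O4 and the alkene carbon C8. Across the oxygen, C7 carries a second trifluoromethyl group and is double-bonded to N5, and N5 has one hydrogen on it. The alkene ends in a plain methylene, C6, with two hydrogens and nothing else. The whole change is `FC(F)(F)[C@@H:9]([CH:8]=[CH2:6])[O:4][C:7](C(F)(F)F)=[NH:5]>>FC(F)(F)/[CH:9]=[CH:8]/[CH2:6][NH:5][C:7](C(F)(F)F)=[O:4]`.

As drawn, from left to right, this step is a [3,3]-sigmatropic rearrangement of an allylic imidate to an amide (the Overman type).

Now walk around the atoms. N5-C6 is the one new bond that forms, and O4-C9 is the one that breaks. C7-O4 rises to a double bond and N5-C7 drops to a single bond. C9-C8 rises to a double bond and C8-C6 drops to a single bond. In the product, `[O:4]=[C:7]([NH:5][CH2:6]/[CH:8]=[CH:9]/C(F)(F)F)C(F)(F)F`, C7 is a carbonyl carbon and the trifluoromethyl group from C9 stands on the new alkene. At the transition state, the reacting atoms O4, C7, N5, C6, C8 and C9 form a ring of six atoms, in a chair shape.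

A chemist planning with this step wants one figure for the barrier, and that raises some questions. How high is the saddle point? From which point on the reactant side is the count made? What happens to the figure when the energy is worked out another way on the same structures? And what happens once a solvent is included?

Energies are given in electronic energy at ωB97M-V/def2-TZVP//B3LYP-D3(BJ)/def2-SVP in the gas phase, unless something else is named, and a barrier is counted from the reactant at its lowest located minimum. For this step, the calculation has a 38.7 kcal/mol barrier in electronic energy above the reactant at its lowest located minimum at ωB97M-V/def2-TZVP//B3LYP-D3(BJ)/def2-SVP in the gas phase.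

The starting point comes next, and here one molecule offers two of them. The other starting point gives a 30.8 kcal/mol barrier in electronic energy above the minimum at the reactant end of the path at ωB97M-V/def2-TZVP//B3LYP-D3(BJ)/def2-SVP in the gas phase.

Next, keep the structures and change the way the energy is worked out. With the saddle point and the minima on both sides kept as optimised at B3LYP-D3(BJ)/def2-SVP, the barrier in electronic energy above the reactant at its lowest located minimum in the gas phase comes to 33.5 kcal/mol at B3LYP-D3(BJ)/def2-SVP, 31.7 kcal/mol at B3LYP-D3(BJ)/6-31G(d), 40.0 kcal/mol at M06-2X/def2-TZVP and 38.7 kcal/mol at ωB97M-V/def2-TZVP. Set against the geometry's own level, in electronic energy in the gas phase, the change from B3LYP-D3(BJ)/def2-SVP to B3LYP-D3(BJ)/6-31G(d)//B3LYP-D3(BJ)/def2-SVP lowers the barrier, counted from the reactant at its lowest located minimum, by 1.8 kcal/mol. On that same footing, in electronic energy in the gas phase, the change from B3LYP-D3(BJ)/def2-SVP to M06-2X/def2-TZVP//B3LYP-D3(BJ)/def2-SVP raises the barrier, counted from the reactant at its lowest located minimum, by 6.5 kcal/mol.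

So far the molecule has stood by itself. Two solvents now come in, each through two continuum models. Going from the gas phase to a conductor-like polarizable continuum model of toluene at B3LYP-D3(BJ)/def2-SVP, in electronic energy, lowers the barrier, counted from the reactant at its lowest located minimum, by 1.6 kcal/mol. With the other model, going from the gas phase to the SMD (solvation model based on density) continuum model of toluene at B3LYP-D3(BJ)/def2-SVP, in electronic energy, lowers the barrier, counted from the reactant at its lowest located minimum, by 2.0 kcal/mol. Moving to the second solvent, going from the gas phase to a conductor-like polarizable continuum model of acetonitrile at B3LYP-D3(BJ)/def2-SVP, in electronic energy, lowers the barrier, counted from the reactant at its lowest located minimum, by 3.2 kcal/mol. And with its other model, going from the gas phase to the SMD (solvation model based on density) continuum model of acetonitrile at B3LYP-D3(BJ)/def2-SVP, in electronic energy, lowers the barrier, counted from the reactant at its lowest located minimum, by 3.9 kcal/mol.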